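`O=[C:5]=[CH:3]Cl.Fc1cc(F)cc([CH:8]=[O:1])c1>>O=[C:5]1[C@@H:3](Cl)[C@@H:8](c2cc(F)cc(F)c2)[O:1]1`

`O=[C:5]=[CH:3]Cl.COC(OC)[CH:8]=[O:1]>>COC(OC)[C@@H:8]1[C@H:3](Cl)[C:5](=O)[O:1]1`

Each of the two reactions drawn here, read from left to right, is a [2+2] cycloaddition of a ketene with a carbonyl compound to a beta-lactone.

A single group separates the two drawings, and it stands on C8. In the 3,5-difluorophenyl member, C8 carries a benzene ring through one ring carbon, with fluorine on the two ring positions meta to that carbon. In the dimethoxymethyl member, C8 carries a carbon that bears one hydrogen and two methoxy groups. The rest of the drawings is shared. Both members start from the same ketene, in which C5 is doubly bonded to C3 and to an oxygen, and C3 bears a chlorine and a hydrogen. The partner in each member is an aldehyde, with C8 as its carbonyl carbon, bearing one hydrogen and doubly bonded to O1. In both members, C3-C8 forms and C5-O1 forms. C3-C5 drops to a single bond, and C8-O1 drops to a single bond. The changed group therefore sits directly on an atom that gains a bond. Each product is a beta-lactone with a four-membered ring. In that ring, C5 keeps its carbonyl oxygen and is bonded to O1, C3 bears the chlorine, and C8 bears the changed group.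

No structure is optimised anew in the solvent model: the geometries are the gas-phase ones; either member's barrier starts from the separated molecules; gaps of 1.0 kcal/mol or less are left uncalled; the kind of energy and the level stay the same throughout: electronic energy, at B3LYP-D3(BJ)/def2-SVP.

The 3,5-difluorophenyl member's barrier stands at 13.1 kcal/mol and the dimethoxymethyl member's at 14.0 kcal/mol in the gas phase, a gap of 0.9 kcal/mol: too close to call.

The barriers in a conductor-like polarizable continuum model of toluene are 13.2 kcal/mol for the 3,5-difluorophenyl member and 14.6 kcal/mol for the dimethoxymethyl member; the gap is 1.4 kcal/mol, and the lower barrier is the 3,5-difluorophenyl member's.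

Going from the gas phase to the conductor-like model of toluene, the barrier of the 3,5-difluorophenyl member moves by +0.1 kcal/mol, that of the dimethoxymethyl member by +0.6 kcal/mol; the gap between the two, counted as the dimethoxymethyl member's barrier less the 3,5-difluorophenyl member's, changes from +0.9 kcal/mol to +1.4 kcal/mol, by 0.5 kcal/mol.

Across 458 counted pairs of 356 reactions in this class, a single barrier moves by a median of 0.5 kcal/mol, the gap of a pair by a median of 0.3 kcal/mol, signs left aside; eight of ten gaps keep within 0.7 kcal/mol; the order that is called in the gas phase, in 335 pairs, stands in the conductor-like model of toluene in 318, is turned round in none and is too close to call in 17; the count holds this pair too.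

When a further pair of the class is taken up, the gap in the gas phase carries over to the conductor-like model of toluene as it is, within 0.7 kcal/mol in eight cases of ten; against a gap's 0.3 kcal/mol, a barrier's own median move is 0.5 kcal/mol: more, but not twice as much; what is counted is how the change of medium carries through a pair, not the error of the continuum model.

The gap of this pair moves by 0.5 kcal/mol, which lies within the 0.7 kcal/mol of eight in ten; and an order that cannot be called in the gas phase is called in the conductor-like model of toluene: the lower barrier is the 3,5-difluorophenyl member's.

How often such an estimate holds was counted on some computed cases of the class; for further cases it may hold less often.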